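Which bonds have to be made and which broken in `CC(C)[C@]1(C)C[C@@H:3]2[CH:1]=[N:9][C@@:7]1(C)[N:6]=[N:2]2>>CC(C)[C@]1(C)C[CH:3]=[CH:1][N:9]=[C:7]1C.[N:2]#[N:6]`? You have to break two, C7-N6 and N2-C3, and no bond forms between atoms that were apart. As drawn, from left to right, this step is a retro-Diels-Alder loss of dinitrogen from the bicyclic adduct of an azine and an alkene. What is the reactant? C3 and C7 are its bridgeheads, joined by three bridges of two atoms each. One bridge is N2 and N6, linked by a double bond. Another is C1 and N9, also linked by a double bond. The third is a methylene group on C3 and a quaternary carbon on C7, and that carbon bears a methyl group and an isopropyl group. What sits at the reacting atoms? C3 and C1 bear one hydrogen each, and C7 bears a methyl group. What is new on the product side? N6-N2 rises to a triple bond and leaves as dinitrogen. In the six-membered ring that stays, C3-C1 rises to a double bond, C7-N9 rises to a double bond and C1-N9 drops to a single bond, with a hydrogen on each of C3 and C1 and the methyl group on C7. Electronic energies in the gas phase, barriers from the reactant at its lowest located minimum; both levels on geometries from B3LYP-D3(BJ)/def2-SVP. +3.2 kcal/mol: by so much this step's barrier moves from B3LYP-D3(BJ)/def2-SVP, 6.3 kcal/mol, to ωB97M-V/def2-TZVP, 9.5 kcal/mol. Of its class 376 steps are computed alike: for them that move has a median of +3.3 kcal/mol, and eight of ten lie between +2.8 kcal/mol and +3.8 kcal/mol: this step lies inside that span. For a next step of this class computed alike: add the class's median to the barrier at B3LYP-D3(BJ)/def2-SVP and allow for 0.5 kcal/mol: in eight of ten or more of these steps the sum lay that near the barrier at ωB97M-V/def2-TZVP. 3.2 kcal/mol is this step's miss with nothing added, 0.1 kcal/mol its miss with the median added (6.3 kcal/mol gives 9.6 kcal/mol, against 9.5 kcal/mol at ωB97M-V/def2-TZVP); the second is within the allowance. This step is one of the 376 steps counted.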